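What could the forecaster see? The two structures, the bonds that change, the level, the medium and the question. What could it not see? Any number of the calculation. I start where it started, with the drawing: `c1ccc([C:8](=[O:2])/[CH:6]=[CH:3]\[O:9][SiH3:4])cc1>>c1ccc(/[C:8]([O:2][SiH3:4])=[CH:6]/[CH:3]=[O:9])cc1`. The step drawn here, read from left to right, is a 1,5-shift of a silyl group between the two oxygens of a silyl enol ether of a 1,3-dicarbonyl compound.

I read the atoms in turn. The silyl group sits on O9, and the silicon carries three hydrogens. O9 is bonded to C3. C3 carries a double bond to C6. C6 is bonded to C8. C8 holds the phenyl ring and the carbonyl oxygen O2. On the right side of the arrow the silyl group sits on O2. O2-Si4 forms. O9-Si4 breaks. The chain between the oxygens has to shift its bonds in the same step. C3-O9 rises to a double bond. C6-C3 drops to a single bond. C8-C6 rises to a double bond. O2-C8 drops to a single bond. C3 ends up as an aldehyde carbon. That settles the drawing.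

Now I follow the forecaster. The forecaster reasoned that the cis chain would hold O2 and O9 close together. It pictured the silicon bridging both oxygens. It thought silicon would tolerate five coordination well. The forecaster judged that the barrier should stay below that of a typical bond-breaking step. It argued that the barrier should still count for something because both oxygens would have to share the silicon and the conjugated chain would have to reorganise. It reasoned that the lost ketone and the gained aldehyde and enol ether would roughly balance. That balance should put the transition state near the middle of the path. It expected each oxygen-silicon contact to be stretched beyond a normal single bond. The forecaster expected the contact to O2 to be slightly longer than the contact to O9.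

I turn to the calculation and take one thing at a time. The path has a single stage. The saddle point on it has a single imaginary frequency of 266i cm-1. What moves in that mode? O2-Si4 makes up 47% of the stretching of the two forming and breaking bonds in the imaginary mode. O9-Si4 makes up 53% of the stretching of the two forming and breaking bonds in the imaginary mode.

Next I need an energy. The setting, unless another is named: electronic energy, ωB97M-V/def2-TZVP//B3LYP-D3(BJ)/def2-SVP, the gas phase, with a barrier measured from the minimum at the reactant end of the path. The calculation gives a barrier that comes to 5.6 kcal/mol in electronic energy above the minimum at the reactant end of the path at ωB97M-V/def2-TZVP//B3LYP-D3(BJ)/def2-SVP in the gas phase. The blind forecast of 13.0 kcal/mol for the barrier in electronic energy above the minimum at the reactant end of the path at ωB97M-V/def2-TZVP//B3LYP-D3(BJ)/def2-SVP in the gas phase was 7.4 kcal/mol too high.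

The contacts to silicon are my next question. At the reactant end the silicon sits on O9, and the optimised structure has O9-Si4 at 1.72 Å at the reactant end of the path. At the transition state the computed geometry has O9-Si4 at 1.90 Å at the transition state. The forecast of 1.90 Å for O9-Si4 was exactly right, which counts as a hit. On the O2 side the transition state has O2-Si4 at 1.90 Å. The forecast of 1.96 Å for O2-Si4 was 0.06 Å too long, which counts as a hit. O2-Si4 at the transition state, 1.90 Å, and O9-Si4, 1.90 Å, are about the same. At the product end the silicon sits on O2, with O2-Si4 at 1.72 Å at the product end of the path.

Now the electrons. The charges are IAO charges and the bond orders are of Wiberg's kind, in the IAO basis, at B3LYP-D3(BJ)/def2-SVP. I set each charge beside its reactant value. On O9 the calculation has -0.51 e on O9 at the reactant end of the path, then -0.45 e on O9 at the transition state. On O2 it has -0.45 e on O2 at the reactant end of the path, then -0.47 e on O2 at the transition state. The silicon shows 0.87 e on Si4 at the reactant end of the path, then 0.85 e on Si4 at the transition state.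

I go along the chain. The saddle point carries a C8-C6 bond order of 1.31 and a C3-O9 bond order of 1.41. Beside them stand an O2-C8 bond order of 1.38 and a C6-C3 bond order of 1.41. Silicon comes next, with an O2-Si4 bond order of 0.47 and an O9-Si4 bond order of 0.48. O2-Si4 has made 61% of its change in bond order. O9-Si4 has made 40% of its change in bond order. The two forming and breaking bonds have made 50% of their change in bond order on average. The blind forecast that the transition state would be central holds: the transition state is central.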